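`N[C:9](N)(C[C:8](O)=[O:4])[C:2](=O)[NH2:3]`

Six atoms make up the ring of reacting atoms at the saddle point: C9, C2, N3, H3, O4 and C8. The reactant `[NH2:3][C:2](=O)[C:9](N)(N)C[C:8](=[O:4])O` carries them as follows. C9 is the carbon with two amino groups; it is bonded to the amide carbon C2 and, through a methylene group, to the acid carbon C8. N3 is the amide nitrogen and H3 one of its hydrogens, while O4 is the doubly bonded oxygen of the acid group. With labels the step reads `N[C:9](N)(C[C:8](O)=[O:4])[C:2](=O)[NH2:3]>>N[C:9]1(N)C[C:8]1(O)[OH:4].O=[C:2]=[NH:3]`.

Around this ring two bonds break and two form. C9-C2 breaks and N3-H3 breaks, which frees C2 and N3 as part of the small product `[NH:3]=[C:2]=O`. C9-C8 forms and O4-H3 forms. C9 and C8 are already linked through the methylene carbon, so the new bond closes a three-membered carbon ring, and the second product is `N[C:9]1(N)C[C:8]1(O)[OH:4]`, with two amino groups on one ring carbon and two hydroxyl groups on its neighbour. C2-N3 rises to a double bond, and C8-O4 drops to a single bond.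

How high is the barrier of such a step, and how far does the number depend on the level at which it is evaluated? For the energies, the level is B3LYP-D3(BJ)/def2-SVP in the gas phase and the energies are given in electronic energy, unless something else is named; a barrier is counted from the minimum at the reactant end of the path. For the climb to the saddle point the calculation gives a 77.6 kcal/mol barrier in electronic energy above the minimum at the reactant end of the path at B3LYP-D3(BJ)/def2-SVP in the gas phase. The energy of the step itself comes out as a 44.4 kcal/mol reaction energy in electronic energy between the minima at the two ends of the path at B3LYP-D3(BJ)/def2-SVP in the gas phase.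

What remains when the dispersion term is left out? A single point then yields a 77.7 kcal/mol barrier in electronic energy above the minimum at the reactant end of the path at B3LYP/def2-SVP//B3LYP-D3(BJ)/def2-SVP in the gas phase. For this term, at B3LYP-D3(BJ)/def2-SVP, in electronic energy, the D3(BJ) dispersion term moves the barrier, counted from the minimum at the reactant end of the path, by 0.1 kcal/mol, which counts as about the same. The accompanying value for the step is a 42.8 kcal/mol reaction energy in electronic energy between the minima at the two ends of the path at B3LYP/def2-SVP//B3LYP-D3(BJ)/def2-SVP in the gas phase.

What does the remaining level give? The computed result is an 82.1 kcal/mol barrier in electronic energy above the minimum at the reactant end of the path at ωB97M-V/def2-TZVP//B3LYP-D3(BJ)/def2-SVP in the gas phase, along with a 44.2 kcal/mol reaction energy in electronic energy between the minima at the two ends of the path at ωB97M-V/def2-TZVP//B3LYP-D3(BJ)/def2-SVP in the gas phase. As for the shift, in electronic energy in the gas phase, the change from B3LYP-D3(BJ)/def2-SVP to ωB97M-V/def2-TZVP//B3LYP-D3(BJ)/def2-SVP raises the barrier, counted from the minimum at the reactant end of the path, by 4.4 kcal/mol.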